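`CC(C)[N:3]([C:5](C)=[O:4])[Si:6](C)(C)C`

A: Start at N3. It carries an isopropyl group, a trimethylsilyl group through Si6, and the acyl carbon C5, which bears a methyl group and a double bond to O4.

B: Then draw the change: what goes where?

A: Here it is: `CC(C)[N:3]([C:5](C)=[O:4])[Si:6](C)(C)C>>CC(C)/[N:3]=[C:5](\C)[O:4][Si:6](C)(C)C`

B: As drawn, from left to right, this step is a 1,3-shift of a silyl group from nitrogen to oxygen.

A: Si6-O4 forms and Si6-N3 breaks. N3-C5 rises to a double bond, and C5-O4 drops to a single bond.

B: What should that cost, going by the structures alone?

A: The forecaster pictured silicon becoming five-coordinate as it swings over to O4. It reasoned that silicon should tolerate that geometry well. It argued that the long bonds to silicon would widen the angles of the cyclic arrangement. The forecaster expected the amide conjugation to be partly disrupted on the way to the saddle point.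

B: And the balance of the two ends?

A: The forecaster reasoned that silicon should prefer oxygen for the stronger bond. It argued that the amide conjugation and the carbon-oxygen double bond of the reactant would pull the other way. It concluded that these effects would largely cancel, leaving the step slightly uphill.

B: Before any energy, what is our convention?

A: Barriers are counted from the reactant at its lowest located minimum; unless something else is named they are given in electronic energy, in the gas phase, at ωB97M-V/def2-TZVP//B3LYP-D3(BJ)/def2-SVP.

B: How high is the saddle point?

A: The calculation finds a barrier of 12.1 kcal/mol in electronic energy above the reactant at its lowest located minimum at ωB97M-V/def2-TZVP//B3LYP-D3(BJ)/def2-SVP in the gas phase. The blind forecast of 23.0 kcal/mol for the barrier in electronic energy above the reactant at its lowest located minimum at ωB97M-V/def2-TZVP//B3LYP-D3(BJ)/def2-SVP in the gas phase lies 10.9 kcal/mol over the calculated value.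

B: Now add the zero-point energy.

A: Next comes a barrier of 11.3 kcal/mol in electronic energy with zero-point energy above the reactant at its lowest located minimum at ωB97M-V/def2-TZVP//B3LYP-D3(BJ)/def2-SVP in the gas phase.

B: Enthalpy?

A: That kind of energy gives a barrier of 11.1 kcal/mol in enthalpy above the reactant at its lowest located minimum at ωB97M-V/def2-TZVP//B3LYP-D3(BJ)/def2-SVP in the gas phase.

B: And free energy?

A: Here we have a barrier of 11.4 kcal/mol in free energy (harmonic, 1 atm) above the reactant at its lowest located minimum at ωB97M-V/def2-TZVP//B3LYP-D3(BJ)/def2-SVP in the gas phase.

B: What does the treatment after Grimme do to the soft vibrations?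

A: It places each vibration's entropy between that of a harmonic oscillator and that of a free rotor, the softer the vibration the closer to the rotor, while zero-point energy and enthalpy stay harmonic. With it the step shows a barrier of 11.5 kcal/mol in free energy (low modes after Grimme, 1 atm) above the reactant at its lowest located minimum at ωB97M-V/def2-TZVP//B3LYP-D3(BJ)/def2-SVP in the gas phase.

B: And with the other standard state?

A: The same treatment yields a barrier of 11.5 kcal/mol in free energy (low modes after Grimme, 1 M) above the reactant at its lowest located minimum at ωB97M-V/def2-TZVP//B3LYP-D3(BJ)/def2-SVP in the gas phase. The harmonic route yields a barrier of 11.4 kcal/mol in free energy (harmonic, 1 M) above the reactant at its lowest located minimum at ωB97M-V/def2-TZVP//B3LYP-D3(BJ)/def2-SVP in the gas phase.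

B: Where does the step lead?

A: The path ends with a reaction energy in electronic energy between the minima at the two ends of the path at ωB97M-V/def2-TZVP//B3LYP-D3(BJ)/def2-SVP in the gas phase that comes to -1.7 kcal/mol.

B: And for the separate molecules?

A: They show a reaction energy in electronic energy between the separate, relaxed molecules of the two sides at ωB97M-V/def2-TZVP//B3LYP-D3(BJ)/def2-SVP in the gas phase that comes to -1.7 kcal/mol.

B: And the geometry method on its own?

A: It gives a reaction energy in electronic energy between the minima at the two ends of the path at B3LYP-D3(BJ)/def2-SVP in the gas phase that comes to 0.2 kcal/mol. The blind forecast of 2.0 kcal/mol for the reaction energy in electronic energy between the separate, relaxed molecules of the two sides at ωB97M-V/def2-TZVP//B3LYP-D3(BJ)/def2-SVP in the gas phase lies 3.7 kcal/mol over the calculated value.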